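On seeing `c1c(CNc2cc3c(ncc(c3NC(C)([C:4]#[CH:1])C)C#N)cn2)cncc1.[N+:7](=[N:9]c1ccc(cc1)OC)=[N-:6]>>[n:6]1[n:7][n:9]([c:4](C(C)(Nc2c(C#N)cnc3c2cc(nc3)NCc2cnccc2)C)[cH:1]1)-c1ccc(cc1)OC`, the forecaster thought that the quaternary carbon next to C4 should insulate the alkyne from the ring system, and that the alkyne should behave as an unactivated partner. The forecaster was shown the drawings, the changing bonds, the method and what was asked, and no number. This is a cycloaddition of an azide to a terminal alkyne that gives the 1,5-triazole.

In the substrate, C1 is the terminal alkyne carbon and bears hydrogen, while C4 is joined to a carbon with two methyl groups and an amine nitrogen. In the anisyl azide, the chain of nitrogens runs N9, N7, N6, and N9 is attached to the ring. C1-N6 and C4-N9 form, and in the product N9 carries the anisyl ring while C4 carries the dimethyl-substituted carbon.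

The forecaster judged the methoxy group to have a small electronic effect. It reasoned that the cost of bending the azide and the alkyne would dominate the barrier. Two further factors were expected to push the barrier higher. The forecaster argued that the dimethyl-substituted carbon on C4 must approach the nitrogen carrying the aryl ring, and that this contact would be costly in this regiochemistry. The forecaster expected the two large partners to be well bound to each other before reaction, and it reasoned that part of this binding would be lost at the transition state. The forecaster also expected the two new bonds to differ in length. It reasoned that C1 would face the unencumbered end of the azide and should close more tightly. The forecaster reasoned that C4-N9 should be the longer contact because the tertiary alkyl group and the aryl ring would hinder it on both sides.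

Both energies and geometries were taken from a neural network potential, OrbMol v2. The potential was fitted to ωB97M-V with def2-TZVPD. A small network taught on similar steps at the potential's target DFT level corrected both geometries and energies. The scale is gas-phase electronic energy, from the partners' complex.

The calculation returns a 27.2 kcal/mol barrier. The blind guess of 26.0 kcal/mol for the barrier turned out 1.2 kcal/mol too low. The step as a whole comes with an energy of reaction of -61.0 kcal/mol from the first minimum to the last. The start is one located arrangement of the partners, in one conformer, which need not be the lowest.

Next come the bonds themselves, and here GFN2-xTB provided the Wiberg bond orders and the charges. The alkyne unit shows a C1-C4 bond order of 2.56 in the transition structure. The azide chain shows an N9-N7 bond order of 1.45 and an N7-N6 bond order of 2.04. The two new bonds carry a C1-N6 bond order of 0.33 and a C4-N9 bond order of 0.22.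

The distances of these new bonds remain. The optimised saddle point shows C1-N6 of length 2.02 Å in the transition structure, against a C1-N6 distance of 1.36 Å at the product end of the path. The blind forecast of 2.07 Å for C1-N6 at the saddle point came out 0.05 Å too long. The other new bond shows C4-N9 measuring 2.26 Å at the transition state, against a C4-N9 distance of 1.37 Å at the path's product end. The blind guess of 2.27 Å for C4-N9 at the transition state came out 0.01 Å too long.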